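What barrier does the step `C1CC1[NH2+:8][BH3-:5].C/[CH:6]=[N:2]/C>>C1CC1[NH:8][BH2:5].C[CH2:6][NH:2]C` carry, and what is to be allowed for on a next step of its class? The step drawn here, read from left to right, is a transfer of two hydrogens from an amine borane to an imine. The bonds to be made are H8-N2 and H5-C6; the bonds to be broken are H8-N8 and B5-H5. The amine borane `[BH3-:5][NH2+:8]C1CC1` has a three-membered carbon ring on N8, which also bears H8, a second hydrogen and a formal positive charge. B5, bonded to N8, bears H5, two further hydrogens and a formal negative charge. The imine `C/[CH:6]=[N:2]/C` has a methyl group and one hydrogen on C6 and a methyl group on N2. C6-N2 drops to a single bond. New in the products are the amine `C[CH2:6][NH:2]C`, whose N2 now bears the former H8 and whose C6 bears the former H5, and the uncharged `[BH2:5][NH:8]C1CC1`, with one hydrogen on N8 and two on B5. On geometries from B3LYP-D3(BJ)/def2-SVP throughout: electronic energies in the gas phase, with barriers from the separated molecules. This step's barrier is 13.9 kcal/mol at B3LYP/def2-SVP and 7.4 kcal/mol at B3LYP-D3(BJ)/def2-SVP: it moves by -6.5 kcal/mol. The 73 steps of its class computed alike show -7.4 kcal/mol in the median for that change, eight of ten between -8.2 kcal/mol and -6.1 kcal/mol: this step lies inside that span. For a next step computed alike expect the barrier at B3LYP-D3(BJ)/def2-SVP within 1.3 kcal/mol of its barrier at B3LYP/def2-SVP plus the class's median: in the class itself that held for eight of ten or more of the steps. If nothing is added, this step's barrier at B3LYP/def2-SVP is 6.5 kcal/mol off the one at B3LYP-D3(BJ)/def2-SVP; once the median is added the distance is 0.9 kcal/mol (the sum: 6.5 kcal/mol): within the allowance. This step belongs to the 73 steps counted. This step's barrier is better taken from ωB97M-V/def2-TZVP, which on the same geometries gives 14.9 kcal/mol.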